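`N#C[C:9]#[N+:2][O-:7].C[N:8](C)/[CH:1]=[CH:3]/C=O`

Two new bonds are on my list: C9-C1 forms and O7-C3 forms. That is the job. Let me see who brings what.

One molecule is `N#C[C:9]#[N+:2][O-:7]`. C9 carries a cyano group on one side and a triple bond to N2 on the other. N2 has a formal positive charge, O7 a formal negative one. The three atoms C9, N2 and O7 stand in a row, and the two ends of that row are the atoms that must bond.

The other molecule is `C[N:8](C)/[CH:1]=[CH:3]/C=O`. Here C1 and C3 share a double bond. C1 bears the dimethylamino nitrogen N8. C3 bears the aldehyde group.

Now the product, `C[N:8](C)[C@H:1]1[C:9](C#N)=[N:2][O:7][C@@H:3]1C=O`. I trace the ring: C1, C9, N2, O7, C3, and back to C1. Five atoms as drawn. Inside it, C9-N2 drops to a double bond. C1-C3 drops to a single bond. N8 hangs outside the ring on C1, the cyano group stays on C9, and the aldehyde stays on C3.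

So I know the start and the end. What do I still need? Where on the path does the transition state lie? How high is it? How long are the two new bonds there, and what bond orders do they carry? Does the path pause anywhere between the two closures? And where do the atoms stand near the product end?

Conventions before any number. For the energies, unless something else is named, an energy here is an electronic energy at B3LYP-D3(BJ)/def2-SVP in the gas phase, and a barrier is counted from the complex of the two partners. For the bonds, bond orders are Wiberg bond orders in the IAO basis.

I start with the overall form of the path, and in the calculation the path runs in one stage. Good, I commit to that and move on.

Next I go to the top of the profile. What I want to look at there is the pair of gaps, from C9 to C1 and from O7 to C3. The calculation finds that at 38% of the stretch of the path in which the bonds change the electronic energy at B3LYP-D3(BJ)/def2-SVP in the gas phase is 23.5 kcal/mol above the complex of the two partners, with C9-C1 at 2.12 Å (bond order 0.35), O7-C3 at 2.21 Å (0.27). As for its position, judged by how far the bond changes have come, the transition state is early.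

The height deserves a sentence to itself. The path's own level yields a 23.5 kcal/mol barrier in electronic energy above the complex of the two partners at B3LYP-D3(BJ)/def2-SVP in the gas phase. A single-point energy on the same geometries yields a 25.1 kcal/mol barrier in electronic energy above the complex of the two partners at ωB97M-V/def2-TZVP//B3LYP-D3(BJ)/def2-SVP in the gas phase.

Now the midpoints of the two new bonds, each taken alone. On the carbon side, C9-C1 is half changed at 47% of the stretch of the path in which the bonds change. On the oxygen side, O7-C3 is half changed at 57% of that stretch.

What remains is the product end. There I look at the same two distances once more, now as ring bonds, and at the energy against the starting complex. In the computed path, at 96% of the stretch of the path in which the bonds change the electronic energy at B3LYP-D3(BJ)/def2-SVP in the gas phase is 6.1 kcal/mol below the complex of the two partners, with C9-C1 at 1.58 Å (bond order 0.90), O7-C3 at 1.61 Å (0.82).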